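Let us begin with what the forecaster had on the board: the structures, the bonds that change, the level and the medium, and no number of the calculation at all. Here is the step as drawn: `CC[C:2]1=[CH:11][C@H:9]2[N:6]=[N:7][C@:8]1(C)[N:5]=[N:3]2>>CC[c:2]1[c:8](C)[n:7][n:6][cH:9][cH:11]1.[N:3]#[N:5]`. The step drawn here, read from left to right, is a retro-Diels-Alder loss of dinitrogen from the bicyclic adduct of an azine and an alkyne.

We look at the cage before anything else. The reactant holds a six-membered ring with two neighbouring nitrogens in it. A second pair of nitrogens, N5 and N3, bridges that ring from C8 to C9. C8 carries a methyl group, C9 carries a hydrogen, and C2 carries the ethyl group. Two bonds break, C8-N5 and N3-C9. N5 and N3 then leave as `N#N`, and the ring stays behind as `CCc1ccnnc1C`.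

What can one reason from the drawing alone? The forecaster reasoned that the formation of dinitrogen and of the new ring should supply an enormous driving force. It concluded that a step this strongly downhill should have an early transition state. The forecaster expected the barrier to be low. The two breaking bonds should be stretched only moderately at the saddle point. The forecaster reasoned that C8-N5 should be the weaker of the two because C8 was the more substituted centre. It expected N3-C9 to stretch slightly less, so that C8-N5 would stand a little longer at the saddle point.

Now we turn to the calculation. The level is ωB97X-D/def2-TZVP//B3LYP-D3(BJ)/def2-SVP in the gas phase, the energies are given in electronic energy and a barrier is counted from the minimum at the reactant end of the path, unless something else is named. We take the two ends of the path, and the step comes out with a -64.7 kcal/mol reaction energy at ωB97X-D/def2-TZVP//B3LYP-D3(BJ)/def2-SVP in the gas phase, in electronic energy, between the minima at the two ends of the path.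

How high is the pass between them? In the calculation, keeping the structures of the saddle point and of the minima on both sides as B3LYP-D3(BJ)/def2-SVP gave them, the barrier in electronic energy above the minimum at the reactant end of the path in the gas phase is 1.1 kcal/mol at B3LYP-D3(BJ)/def2-SVP, 1.0 kcal/mol at B3LYP-D3(BJ)/6-31G(d), 2.3 kcal/mol at PBE0-D3(BJ)/def2-SVP, 2.5 kcal/mol at ωB97X-D/def2-SVP and 2.1 kcal/mol at ωB97X-D/def2-TZVP. The blind forecast of 14.0 kcal/mol for the barrier in electronic energy above the minimum at the reactant end of the path at ωB97X-D/def2-TZVP//B3LYP-D3(BJ)/def2-SVP in the gas phase proved 11.9 kcal/mol too high.

We leave the energies and look at the geometry of the saddle point. The structure at the top has a single imaginary frequency of 410i cm-1, and the path runs in one stage.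

Let us take the C8 side of the bridge. On the board go C8-N5 at 1.53 Å at the reactant end of the path and then C8-N5 at 1.69 Å at the transition state. The forecast of 2.15 Å for C8-N5 proved 0.46 Å too long.

On the opposite side of the bridge, at C9, we write N3-C9 at 1.52 Å at the reactant end of the path and then N3-C9 at 1.67 Å at the transition state. The forecast of 2.05 Å for N3-C9 proved 0.38 Å too long.

Side by side, C8-N5 at the transition state, 1.69 Å, and N3-C9, 1.67 Å, are about the same.

What moves as the molecule crosses the top? C8-N5 makes up 49% of the stretching of the two breaking bonds in the imaginary mode, and N3-C9 makes up 51% of the stretching of the two breaking bonds in the imaginary mode.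

Distances are one ruler, and bond orders are another. Charges are IAO charges and bond orders are Wiberg bond orders in the IAO basis, at B3LYP-D3(BJ)/def2-SVP. The two bonds that hold the bridge to the ring show C8-N5 with a bond order of 0.70 at the transition state and N3-C9 with a bond order of 0.72. Inside the bridge we find N5-N3 with a bond order of 2.19. In the ring we find N6-N7 with a bond order of 1.83 and C2-C11 with a bond order of 1.71.

How far along the way are the breaking bonds when the molecule stands at the top? C8-N5 has made 22% of its change in bond order, and N3-C9 has made 21% of its change in bond order. Along the path C8-N5 and N3-C9 change together, and C8-N5 and N3-C9 are about equally far along at the transition state. The two breaking bonds have made 22% of their change in bond order on average at the transition state. The blind forecast that the transition state would be early holds: the saddle point is early.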